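In `C[N+:9](C)([CH2:2][C:4](C(F)(F)C(F)(F)F)=[CH2:1])[O-:8]>>C[N:9](C)[O:8][CH2:1][C:4](C(F)(F)C(F)(F)F)=[CH2:2]`, the bond to be made is C1-O8 and the bond to be broken is C2-N9. The step drawn here, read from left to right, is a [2,3]-Meisenheimer rearrangement of an allylic amine oxide. In the reactant, N9 carries a formal positive charge and three carbon substituents: two methyl groups and the methylene carbon C2. Its fourth neighbour is O8, which carries a formal negative charge and has no other bond. C2 is attached to C4, the middle carbon of the allyl unit, and C4 bears a pentafluoroethyl group. C4 is joined by a double bond to C1, a terminal methylene carbon. The chain O8, N9, C2, C4, C1 has the two atoms of the new bond at its two ends. In the product, C1-O8 is the new bond: O8 links C1 to N9, and N9, now a neutral nitrogen, bears O8 and the two methyl groups. C1-C4 drops to a single bond and C4-C2 rises to a double bond, with C2 as the new terminal methylene carbon. The geometries come from B3LYP-D3(BJ)/def2-SVP; the barriers, electronic energies in the gas phase, count from the reactant at its lowest located minimum. This step's barrier is 9.5 kcal/mol at B3LYP-D3(BJ)/def2-SVP and 12.1 kcal/mol at B3LYP-D3(BJ)/def2-TZVP: it moves by +2.6 kcal/mol. Of its class 91 steps are computed alike: for them that move has a median of +2.3 kcal/mol, and eight of ten lie between +0.9 kcal/mol and +3.3 kcal/mol: this step lies inside that span. The barrier at B3LYP-D3(BJ)/def2-TZVP of a next step computed alike is estimated by its barrier at B3LYP-D3(BJ)/def2-SVP with the class's median added, give or take 1.4 kcal/mol: for eight of ten or more of the counted steps the allowance was enough. If nothing is added, this step's barrier at B3LYP-D3(BJ)/def2-SVP is 2.6 kcal/mol off the one at B3LYP-D3(BJ)/def2-TZVP; the sum with the median, 11.8 kcal/mol, is 0.3 kcal/mol off, within the allowance. This step is one of the 91 steps counted.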